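The azine `C[c:2]1[n:4][n:9][cH:1][n:5][n:3]1` carries a methyl group on C2 and a hydrogen on C1; these two ring carbons stand opposite each other, each flanked by two ring nitrogens. In the alkene `[CH2:11]=[CH:10]N(C)C`, the dimethylamino group stands on C10, and C11 is a methylene end. The drawn reaction joins C2 to C11 and C1 to C10, so the methyl-bearing carbon meets the methylene end and the hydrogen-bearing carbon meets the amino-bearing carbon. As drawn, from left to right, this step is a Diels-Alder reaction of an azine with an alkene. C2-C11 and C1-C10 form as new bonds, and C11-C10 drops to a single bond. N3-N5 and N4-N9 rise to double bonds, and C2-N3, N5-C1, C2-N4 and N9-C1 drop to single bonds. In the product `CN(C)[C@H:10]1[CH2:11][C@:2]2(C)[N:4]=[N:9][C@H:1]1[N:5]=[N:3]2`, C1 and C2 are linked by three bridges, which contain N3-N5, N4-N9 and C11-C10.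

The saddle point and the minima on both sides were optimised at B3LYP-D3(BJ)/def2-SVP; every other level here is a single point on those geometries. How high is the barrier at that level, and what do the other levels give for the same saddle point? Barriers are counted from the separated molecules; unless something else is named they are given in electronic energy, in the gas phase, at B3LYP-D3(BJ)/def2-SVP. The calculation gives a barrier of 4.1 kcal/mol in electronic energy above the separated molecules at B3LYP-D3(BJ)/def2-SVP in the gas phase. Next comes a barrier of 14.4 kcal/mol in electronic energy above the separated molecules at B3LYP/def2-SVP//B3LYP-D3(BJ)/def2-SVP in the gas phase. A further single point yields a barrier of 6.5 kcal/mol in electronic energy above the separated molecules at M06-2X/6-311+G(d,p)//B3LYP-D3(BJ)/def2-SVP in the gas phase. The last single point arrives at a barrier of 9.5 kcal/mol in electronic energy above the separated molecules at M06-2X/def2-TZVP//B3LYP-D3(BJ)/def2-SVP in the gas phase.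

What separates the two sides of the reaction? The optimised minima have a reaction energy of -16.5 kcal/mol in electronic energy between the separate, relaxed molecules of the two sides at B3LYP-D3(BJ)/def2-SVP in the gas phase. Next comes a reaction energy of -6.6 kcal/mol in electronic energy between the separate, relaxed molecules of the two sides at B3LYP/def2-SVP//B3LYP-D3(BJ)/def2-SVP in the gas phase. A further single point yields a reaction energy of -20.6 kcal/mol in electronic energy between the separate, relaxed molecules of the two sides at M06-2X/6-311+G(d,p)//B3LYP-D3(BJ)/def2-SVP in the gas phase. The last single point arrives at a reaction energy of -17.2 kcal/mol in electronic energy between the separate, relaxed molecules of the two sides at M06-2X/def2-TZVP//B3LYP-D3(BJ)/def2-SVP in the gas phase.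

How far does each barrier lie from the value at the geometry's own level? At B3LYP-D3(BJ)/def2-SVP, in electronic energy, the D3(BJ) dispersion term lowers the barrier, counted from the separated molecules, by 10.3 kcal/mol. Two further shifts remain. Going from B3LYP-D3(BJ)/def2-SVP to M06-2X/6-311+G(d,p)//B3LYP-D3(BJ)/def2-SVP, in electronic energy in the gas phase, raises the barrier, counted from the separated molecules, by 2.4 kcal/mol. In the same way, going from B3LYP-D3(BJ)/def2-SVP to M06-2X/def2-TZVP//B3LYP-D3(BJ)/def2-SVP, in electronic energy in the gas phase, raises the barrier, counted from the separated molecules, by 5.4 kcal/mol.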